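`CO[C:9]1=[CH:4][CH:2]=[CH:5]C1.C[N:1]=[O:7]`

The ring to keep in view has six atoms, C9, C4, C2, C5, O7 and N1, closing back on C9, and the approach here is exo. Four of those atoms belong to `COC1=CC=CC1`, labelled `CO[C:9]1=[CH:4][CH:2]=[CH:5]C1`. The other two belong to nitrosomethane, `CN=O`, labelled `C[N:1]=[O:7]`.

Notes on the diene: it is a methoxycyclopentadiene, a five-membered carbon ring with two double bonds and one methylene carbon. Its four diene carbons run C9, C4, C2, C5. C9 is one end and carries the methoxy group, so it has no hydrogen. C5 is the other end and has one hydrogen. C4 and C2 are the inner carbons, each with one hydrogen. The methylene carbon is bonded to both C9 and C5, so it stands next to both ends of the diene.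

Notes on nitrosomethane: N1 is double-bonded to O7 and carries the methyl group. O7 has no other substituent.

What happens at these atoms: C9-N1 forms and C5-O7 forms, which closes the ring. In the same step, C4-C2 rises to a double bond, C9-C4 and C2-C5 each drop to a single bond, and N1-O7 drops to a single bond.

The product is the bicycle `CO[C@]12C=C[C@H](C1)ON2C`, labelled `CO[C@@:9]12C[C@@H:5]([CH:2]=[CH:4]1)[O:7][N:1]2C`. C9 and C5 are its bridgeheads, and the methylene carbon is the one-atom bridge between them. The methoxy group stays on C9, which now also holds N1. C5 keeps its hydrogen and now holds O7. The methyl group stays on N1, which sits between C9 and O7.

For this reaction's class there is a card, counted over 54 reactions that we computed ourselves; as drawn, each is a hetero-Diels-Alder reaction of a diene with a heterodienophile, and each has a path that joins its two ends; all of them are computed here along the path that takes the exo approach, form pairings other than those of a cyclopentadiene, a furan, butadiene or a 1-substituted open-chain diene with an aliphatic aldehyde, and have 7 to 10 non-hydrogen atoms in all. At ωB97M-V/def2-TZVP//B3LYP-D3(BJ)/def2-SVP in the gas phase, all energies are electronic; a barrier counts from the separated molecules. The card's barriers have a median of 22.3 kcal/mol; eight of ten lie between 19.9 kcal/mol and 29.4 kcal/mol. As an estimate for a member left out, the median of the others has a mean absolute error of 2.8 kcal/mol; for 52% of the members it lies within two kcal/mol. For this reaction the estimate, the median of the other members, is 22.3 kcal/mol. The calculation gives a barrier of 19.9 kcal/mol. That lies at the lower edge of the span of the card's middle eight tenths. The estimate came out 2.4 kcal/mol too high, a miss about as large as the card's mean error of 2.8 kcal/mol. At the saddle point, for C9-N1 the card's middle eight tenths run from 1.74 Å to 2.08 Å, the card's estimate is 1.95 Å, the calculated length 1.84 Å; for C5-O7 the card's middle eight tenths run from 2.00 Å to 2.30 Å, the card's estimate is 2.19 Å, the calculated length 2.19 Å. Judged by how far the bond changes have come, the transition state is central.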